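I start with what the forecaster could see: the two structures, the list of bonds that change, the method and the medium. What it could not see is any number of the calculation. I put myself in the same seat.

The reactant is `CO[C:7]1([NH:4]C)[O:3][CH:6]1O`. I read it slowly. C7, O3 and C6 make a three-membered ring. C7 also carries a methoxy group and the methylamino nitrogen N4. C6 carries a hydroxyl group. The product is `CO[C:7](=[O:3])[CH:6](O)[NH:4]C`. There N4 sits on C6, and C7 is the carbonyl carbon of a methyl ester. The bookkeeping is short. C6-N4 forms. C6-O3 breaks. N4-C7 breaks. C7-O3 rises to a double bond. The nitrogen hops from one ring carbon to its neighbour while the ring opens.

Now the forecast. The forecaster pictured the nitrogen lone pair swinging toward C6 while the ring bond to oxygen stretched. It reasoned that three bonds changing in one motion should cost something. The forecaster mistakenly judged that the hydroxyl group, in fact a strong π donor, would give only weak support to positive charge at C6, and it thought the bridging nitrogen would make the shift feasible. Its guessed barrier should therefore be neither tiny nor prohibitive. For the geometry it expected the ring bond C6-O3 to be clearly stretched. The forecaster reasoned that N4-C7 would break somewhat later, because the carbonyl should form only once the nitrogen is largely transferred. It therefore expected N4-C7 to be stretched slightly less than C6-O3. The forecaster assumed a strong driving force but much nuclear motion, so it expected a central transition state.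

Now I go through the calculation, geometry before energy. The reacting atoms form a ring of four atoms at the saddle point. I take the ring bond to begin with. The optimised reactant has a C6-O3 distance of 1.44 Å at the reactant end of the path, and the saddle point has a C6-O3 distance of 2.25 Å at the transition state. On this length, the forecast of 2.05 Å for C6-O3 came out 0.20 Å too short.

Next the bond that ties nitrogen to its old carbon. I find an N4-C7 distance of 1.42 Å at the reactant end of the path and then an N4-C7 distance of 1.51 Å at the transition state. The forecast of 1.95 Å for N4-C7 came out 0.44 Å too long.

The new bond is the remaining one. The computed structure shows a C6-N4 distance of 2.19 Å.

How far has each bond come? A convention is needed here: by bond order is meant the Wiberg bond order in the IAO basis, by charge the IAO charge, at B3LYP-D3(BJ)/def2-SVP. With that, C6-O3 has covered 79% of the way to its product bond order at the transition state, and N4-C7 has covered 21% of the way to its product bond order. For the forming bond, C6-N4 has covered 29% of the way to its product bond order. Over the set, on average the three forming and breaking bonds stand at 43% of their change in bond order. As to where the saddle point lies on the path, the blind forecast that the transition state would be central holds: the saddle point is central.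

Now the height. I fix the convention once: the level is M06-2X/def2-TZVP//B3LYP-D3(BJ)/def2-SVP in the gas phase and the energies are given in electronic energy, unless something else is named; a barrier is counted from the minimum at the reactant end of the path. The climb comes out as a 41.2 kcal/mol barrier in electronic energy above the minimum at the reactant end of the path at M06-2X/def2-TZVP//B3LYP-D3(BJ)/def2-SVP in the gas phase. Set against that number, the blind forecast of 33.0 kcal/mol for the barrier in electronic energy above the minimum at the reactant end of the path at M06-2X/def2-TZVP//B3LYP-D3(BJ)/def2-SVP in the gas phase came out 8.2 kcal/mol too low.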